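Two carbon-hydrogen bonds have to break and one new bond has to form in `C1CC([C:3]2=[CH:6][CH2:7]S[CH2:1]2)C1>>C1CC([c:3]2[cH:6][cH:7]s[cH:1]2)C1.[H][H]`: H1-C1 breaks, C7-H7 breaks, and H1-H7 forms. The step drawn here, read from left to right, is a loss of dihydrogen from a five-membered ring (a 1,4-elimination across the ring).

Read the ring atom by atom. Sulfur is bonded to C1 and to C7, and these two carbons are the ones that give up a hydrogen: H1 leaves C1 and H7 leaves C7. Each of them carries two hydrogens in the starting material and keeps one. The other two ring carbons are C3 and C6, joined by the one double bond of the starting material. C3 carries the four-membered ring, which is drawn alike on both sides. C6 carries one hydrogen and is bonded to C7. The product side is `[cH:7]1[cH:6][c:3](C2CCC2)[cH:1]s1` with `[H][H]`. In the ring, C3-C6 drops to a single bond, C1-C3 rises to a double bond and C6-C7 rises to a double bond. Both departing hydrogens end up in the one new molecule, and the sulfur keeps its bonds to C1 and C7 on both sides of the arrow.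

A chemist looking at this drawing wants the price of taking off those two hydrogens and an account of how the bonds give way. To put figures on that, unless something else is named, an energy here is an electronic energy at B3LYP-D3(BJ)/def2-SVP in the gas phase and a barrier is counted from the minimum at the reactant end of the path, and the charges are IAO charges and the bond orders are of Wiberg's kind, in the IAO basis.

Keep an eye on H1-H7, H1-C1 and C7-H7. 7% into the stretch of the path in which the bonds change, the electronic energy at B3LYP-D3(BJ)/def2-SVP in the gas phase stands at 35.7 kcal/mol above the minimum at the reactant end of the path; H1-H7 is 1.51 Å long (bond order 0.06), H1-C1 is 1.23 Å long (0.85), C7-H7 is 1.24 Å long (0.85).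

Where does the transition state lie? The transition state comes at 36% of the stretch of the path in which the bonds change. How far have the bond changes come there? Judged by how far the bond changes have come at the transition state, 50% on average (under 40% early, over 60% late), the transition state is central; the per cent of the stretch says where it lies on the way, which is another measure.

How high is the top of the climb? The calculation puts it at a barrier of 60.6 kcal/mol at B3LYP-D3(BJ)/def2-SVP in the gas phase, in electronic energy, above the minimum at the reactant end of the path. Beside that stands a barrier of 63.8 kcal/mol at ωB97M-V/def2-TZVP//B3LYP-D3(BJ)/def2-SVP in the gas phase, in electronic energy, above the minimum at the reactant end of the path.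

Do H1-C1 and C7-H7 break at once, or one after the other? Along the path H1-C1 and C7-H7 change together. At the transition state, H1-C1 and C7-H7 are about equally far along.

Beyond the top, the same three bonds are the ones to watch: H1-H7, H1-C1 and C7-H7. 98% into the stretch of the path in which the bonds change, the electronic energy at B3LYP-D3(BJ)/def2-SVP in the gas phase stands at 35.3 kcal/mol above the minimum at the reactant end of the path; H1-H7 is 0.77 Å long (bond order 0.93), H1-C1 is 2.14 Å long (0.05), C7-H7 is 2.15 Å long (0.04).

The point at 98% of that stretch is not the path's end: its energy stands 20.4 kcal/mol above the minimum at the product end of the path. For the whole step the calculation finds a reaction energy of 14.9 kcal/mol at B3LYP-D3(BJ)/def2-SVP in the gas phase, in electronic energy, between the minima at the two ends of the path.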